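`C[C:9](=O)[NH:6][CH2:7][C:2](N)=O`

C2-C9 forms in `C[C:9](=O)[NH:6][CH2:7][C:2](N)=O>>[NH:6]=[CH2:7].C[C:9](=O)[C:2](N)=O`, while C7-C2 breaks and N6-C9 breaks. A carbon-carbon bond forms, a carbon-carbon bond breaks, a carbon-nitrogen bond breaks and a carbon-nitrogen single bond becomes a double bond: this pattern the step shares with the other members of its class, steps that start from one molecule, all from two public data sets, all recomputed at one level. The class takes in which changing bonds share an atom and leaves out all else in a structure; in size the members go up to 10 non-hydrogen atoms.

The reactant `C[C:9](=O)[NH:6][CH2:7][C:2](N)=O` is a single open chain that holds two amide groups. At one end stands an acetyl group: C9 bears a methyl group and a carbonyl oxygen and is bonded to N6. N6 carries one hydrogen and links C9 to the methylene carbon C7. C7 is also bonded to C2, the carbonyl carbon of a primary amide group, and C2 bears an oxygen and an amino group. The reacting atoms lie along the chain in the sequence C9, N6, C7, C2, with C9 and C2, the two atoms to be joined, at its ends. At the saddle point these reacting atoms form a ring of four atoms. Two molecules leave the step. In `[CH2:7]=[NH:6]`, C7-N6 rises to a double bond; C7 bears two hydrogens and N6 bears one. In `C[C:9](=O)[C:2](N)=O`, the new C2-C9 bond joins the two carbonyl carbons to each other: C9 now bears the methyl group and its oxygen, and C2 bears its oxygen and the amino group.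

The two barriers told here count from the minimum at the reactant end of the path; in this class one molecule passes through the saddle point; all at B3LYP-D3(BJ)/def2-SVP, geometries and harmonic frequencies too, as an ideal gas at 298.15 K and 1 atm. From electronic to Gibbs free energy a barrier adds three changes: zero-point energy, thermal enthalpy, and entropy times minus the temperature. The electronic barrier of this step, 96.1 kcal/mol, becomes 94.0 kcal/mol in free energy: the correction amounts to -2.1 kcal/mol. -3.0 kcal/mol is the median correction over 151 of the class's steps, and -4.1 kcal/mol to -1.5 kcal/mol holds four in five of them; the step told here lies inside that range. For a further step of the class: its electronic barrier less 3.0 kcal/mol, margin 1.5 kcal/mol: enough in at least four of five counted steps. For this step the median correction gives 93.1 kcal/mol, the computed barrier 94.0 kcal/mol: a gap of 0.9 kcal/mol, inside the margin.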